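Let me start with what the forecaster had. It could see the structures and the bonds that change. It could see no number of the calculation: no energy, no length, no bond order.

I read the structures myself. The reactant is `C[C:3]1=[C:2](c2ccco2)[C:9](=[O:7])[C:10](=[O:8])[O:6]1`. I count a five-membered ring: O6, C3, C2, C9, C10. C3 carries the methyl group and C2 carries the furyl group, with a double bond between them. C9 and C10 are neighbouring carbonyl carbons, with O7 on C9 and O8 on C10. The products are `C[C:3](=[O:6])[C:2](=[C:9]=[O:7])c1ccco1` and `[C-:10]#[O+:8]`. So C10 leaves with O8, and O6-C10 and C10-C9 both break. C2-C3 drops to a single bond. O6-C3 rises to a double bond, and so does C9-C2, while C10-O8 rises to a triple bond. I commit to that reading.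

The forecaster reasoned that two bonds must go with limited bond formation to pay for them. It thought the furyl group and the methyl group should ease the cost. The barrier should come from that balance of cost and help. The forecaster reasoned that C10-C9 should be the weaker ring bond because it joins two carbonyl carbons that repel each other. It expected C10-C9 to stretch further at the transition state. It expected O6-C10 to trail behind as O6 begins to release its lone-pair donation into C10. The forecaster pictured both bonds extended with neither gone and the open chain only partly formed. That should place the transition state in the centre of the path.

Now I turn to the calculation. What follows is electronic energy at ωB97M-V/def2-TZVP on geometries from B3LYP-D3(BJ)/def2-SVP in the gas phase wherever nothing else is named, with each barrier counted from the minimum at the reactant end of the path. The climb comes out as a barrier of 31.6 kcal/mol in electronic energy above the minimum at the reactant end of the path at ωB97M-V/def2-TZVP//B3LYP-D3(BJ)/def2-SVP in the gas phase. The blind forecast of 35.0 kcal/mol for the barrier in electronic energy above the minimum at the reactant end of the path at ωB97M-V/def2-TZVP//B3LYP-D3(BJ)/def2-SVP in the gas phase came out 3.4 kcal/mol too high. For the whole step I get a 16.0 kcal/mol reaction energy in electronic energy between the minima at the two ends of the path at ωB97M-V/def2-TZVP//B3LYP-D3(BJ)/def2-SVP in the gas phase.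

Next, the geometry. I take the carbon-oxygen bond that breaks. The optimised structures show O6-C10 measuring 1.38 Å at the reactant end of the path and O6-C10 measuring 2.10 Å at the transition state. The forecast of 1.80 Å for O6-C10 came out 0.30 Å too short. Now the carbon-carbon bond that breaks. Here I read C10-C9 measuring 1.55 Å at the reactant end of the path and then C10-C9 measuring 2.11 Å at the transition state. The forecast of 2.05 Å for C10-C9 came out 0.06 Å too short, which counts as a hit.

Distances are done, so I move to bonding. By bond order is meant the Wiberg bond order in the IAO basis, by charge the IAO charge, at B3LYP-D3(BJ)/def2-SVP. I look at the leaving carbon. The computed structures give C10 with a charge of 0.47 e at the reactant end of the path and then C10 with a charge of 0.26 e at the transition state. Its ring neighbour on the oxygen side shows O6 with a charge of -0.31 e at the reactant end of the path and then O6 with a charge of -0.40 e at the transition state. Its neighbour on the carbon side shows C9 with a charge of 0.30 e at the reactant end of the path and then C9 with a charge of 0.43 e at the transition state.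

Now the bonds that stay. Along the remaining ring atoms I find O6-C3 with a bond order of 1.64 and C2-C3 with a bond order of 1.14. Around C9 I find C9-C2 with a bond order of 1.41 and C9-O7 with a bond order of 1.97. The leaving unit has C10-O8 with a bond order of 2.40.

That leaves the two breaking bonds. The bond order of C10-C9 at the transition state, 0.33, is larger than that of O6-C10, 0.23. In terms of progress, O6-C10 has made 78% of its change in bond order at the transition state, and C10-C9 has made 62% of its change in bond order. At the transition state, C10-C9 is less advanced than O6-C10. Along the path O6-C10 changes before C10-C9. The forecaster's guess that C10-C9 would stretch further, with O6-C10 trailing behind, does not hold. The path has a single stage. On average the two breaking bonds stand at 70% of their change in bond order at the transition state. The blind forecast that the transition state would be central does not hold: the saddle point is late.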